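Start with what sits on the reacting atoms of this reaction: `C1COC([c:8]2[n:10][n:9][cH:1][n:6][n:11]2)O1.CO[C:4]#[CH:3]>>CO[C:4]1=[CH:3][C@@:8]2(C3OCCO3)[N:10]=[N:9][C@@H:1]1[N:6]=[N:11]2`. As drawn, from left to right, this step is a Diels-Alder reaction of an azine with an alkyne. The azine `[cH:1]1[n:9][n:10][c:8](C2OCCO2)[n:11][n:6]1` is a ring of six atoms, four nitrogens and two carbons, and its two carbons are C1 and C8. N9 and N10 link them along one path round the ring, N6 and N11 along the other. C1 carries a hydrogen. C8 carries a cyclic acetal: a carbon with one hydrogen and two oxygens, the oxygens tied together by a two-carbon chain in a ring of five atoms. The alkyne `[CH:3]#[C:4]OC` has a methoxy group on C4 and a hydrogen on C3. C1-C4 and C8-C3 are the two new bonds: C4, with its methoxy group, joins C1, and C3, with its hydrogen, joins C8. C4-C3 is a triple bond in the alkyne and a double bond in the product. In the azine ring, C1-N6, C1-N9, N11-C8 and N10-C8 each drop to a single bond, while N6-N11 and N9-N10 each rise to a double bond. The product `CO[C:4]1=[CH:3][C@:8]2(C3OCCO3)[N:11]=[N:6][C@H:1]1[N:9]=[N:10]2` is a bridged bicycle: C1 and C8 are the bridgeheads, and three bridges of two atoms each run between them. Each barrier stands above the separated molecules; the geometries are those optimised in the gas phase, and a solvent model enters by single-point energies on them; one level serves throughout, B3LYP-D3(BJ)/def2-SVP, and the energies are electronic. For this step the calculation gives a barrier of 11.5 kcal/mol in a conductor-like polarizable continuum model of acetonitrile and of 13.2 kcal/mol in the SMD (solvation model based on density) continuum model of acetonitrile, and the shift is +1.7 kcal/mol. Taking the 182 counted steps of the class together, the same change of model shifts the barrier by +1.8 kcal/mol in the median, and by +1.3 kcal/mol to +2.3 kcal/mol in eight of ten; this step, itself counted, lies within that span. As for a further step of this class, to get the barrier in the SMD model of acetonitrile, add 1.8 kcal/mol to the one in the conductor-like model of acetonitrile, plus or minus 0.5 kcal/mol, the span's greatest distance from the median; no error of a continuum model is in that margin, only the spread of the shift. Carried out on this step, the rule gives 11.5 kcal/mol plus 1.8 kcal/mol, that is 13.3 kcal/mol; the barrier computed in the SMD model of acetonitrile is 13.2 kcal/mol, and that leaves 0.1 kcal/mol, inside the margin; the barrier in the conductor-like model of acetonitrile, left as it is, lies 1.7 kcal/mol from the value computed in the SMD model of acetonitrile.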